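`O=C1CC[N+:2](=[CH2:6])[N-:5]1.Br[C:4]#[CH:3]>>O=C1CC[N:2]2[CH2:6][C:4](Br)=[CH:3][N:5]12`

`O=C1CC[N+:2](=[CH2:6])[N-:5]1.FC(F)(F)[C:4]#[CH:3]>>O=C1CC[N:2]2[CH2:6][C:4](C(F)(F)F)=[CH:3][N:5]12`

Read from left to right, both reactions drawn here are of one class: each is a 1,3-dipolar cycloaddition of an azomethine imine to an alkyne.

The single change between the two structures lies on the alkyne: the bromo member carries a bromine atom on C4, and the trifluoromethyl member carries a trifluoromethyl group on that atom. The other alkyne carbon, C3, bears a hydrogen atom in both members. The azomethine imine is the same molecule in both. It is built on a five-membered ring that holds two adjacent nitrogen atoms and a carbonyl group. Its formally positive nitrogen, N2, is joined by a double bond to a methylene end, C6, which stands outside the ring. Its formally negative nitrogen, N5, is bonded to the carbonyl carbon. Two bonds form in each reaction: C6-C4 and N5-C3. C6-N2 drops to a single bond, C4-C3 drops to a double bond, and the drawing shows no bond that breaks. The changed group thus sits directly on C4, an atom that gains a bond, and next to C3, the atom that gains the other. Each product is a neutral bicycle in which two five-membered rings share the bond between the two nitrogen atoms. The new ring holds the carbon-carbon double bond with the bromine atom or the trifluoromethyl group on it, and the carbonyl group remains in the original ring.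

The numbers compared are electronic energies in the gas phase; the two barriers have the same kind of zero: the separated molecules; which barrier is the lower is said only for gaps over 1.0 kcal/mol; no structure is optimised anew for either level: the geometries are those of B3LYP-D3(BJ)/def2-SVP.

At M06-2X/def2-TZVP one finds a barrier of 10.2 kcal/mol for the bromo member and of 4.5 kcal/mol for the trifluoromethyl member: the two lie 5.7 kcal/mol apart, and the trifluoromethyl member has the lower barrier.

At ωB97M-V/def2-TZVP, the bromo member has a barrier of 8.9 kcal/mol and the trifluoromethyl member one of 3.7 kcal/mol; between the two lies a gap of 5.2 kcal/mol, the trifluoromethyl member being the lower.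

Between M06-2X/def2-TZVP and ωB97M-V/def2-TZVP the two barriers move by -1.3 kcal/mol (the bromo member) and -0.8 kcal/mol (the trifluoromethyl member); the trifluoromethyl member's barrier less the bromo member's makes a gap of -5.7 kcal/mol before the change and of -5.2 kcal/mol after, a move of 0.5 kcal/mol.

For the 259 pairs counted in this class, which 252 reactions make up, a single barrier moves by a median of 1.0 kcal/mol, the gap of a pair by a median of 0.2 kcal/mol, signs left aside; eight of ten gaps stay within 0.4 kcal/mol; taken over the 197 pairs whose gap is called at M06-2X/def2-TZVP: the same order at ωB97M-V/def2-TZVP in 196, the other order in none, too close to call in 1; the class's count takes in this pair too.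

Where a further pair of the class comes in, take the gap at M06-2X/def2-TZVP as the estimate of the gap at ωB97M-V/def2-TZVP, usually to within 0.4 kcal/mol; against a gap's 0.2 kcal/mol, a barrier's own median move is 1.0 kcal/mol: twice as much or more; these numbers are on the change of level alone, not on how true either level is.

With 0.5 kcal/mol, the move of this pair's gap lies beyond the allowance of 0.4 kcal/mol; the pair's order holds: the trifluoromethyl member has the lower barrier at M06-2X/def2-TZVP and at ωB97M-V/def2-TZVP.

How often such an estimate holds was counted on some computed cases of the class; for further cases it may hold less often.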